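Which bonds change in this step between an alcohol and a ketone, what barrier does it have in two kinds of calculation, and what does that say for a next step of its class? The reaction as drawn is `[CH3:8][OH:5].C[C:7](Cc1ccccn1)=[O:1]>>[CH2:8]=[O:5].C[C@H:7](Cc1ccccn1)[OH:1]`. On the left, methanol holds C8, which bears three hydrogens, H8 among them, and O5, which bears H5. The ketone holds C7, which bears a methyl group, a methylene group and O1; the methylene group joins C7 to the ring carbon next to the nitrogen of a six-membered pyridine ring. The step drawn here, read from left to right, is an uncatalysed transfer of two hydrogens from an alcohol to a carbonyl group.

The two hydrogens in question are H8, on carbon, and H5, on oxygen. H8 passes from C8 to C7: H8-C8 breaks and H8-C7 forms. H5 passes from O5 to O1: O5-H5 breaks and H5-O1 forms. Two bonds therefore form and two break in the same step. C8-O5 rises to a double bond, and C7-O1 drops to a single bond. C7 and C8 stay unbonded to each other on both sides of the arrow, as do O1 and O5, so two molecules enter the step and two leave it. The methyl group, the methylene group and the pyridine ring have no bond on the list of changes, and the ring nitrogen bears no hydrogen on either side. Neither side carries a formal charge. On the right stand formaldehyde, in which C8 now bears two hydrogens and a double bond to O5, and a secondary alcohol, in which C7 now bears the former H8 and O1 now bears the former H5. C7 is a stereocentre there, drawn with one configuration.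

Counted from the separated molecules: electronic energies, gas phase, geometries from B3LYP-D3(BJ)/def2-SVP throughout. Between M06-2X/def2-TZVP and ωB97M-V/def2-TZVP this step's barrier moves by +1.3 kcal/mol: from 30.3 kcal/mol to 31.6 kcal/mol. Eight of ten of the 123 steps of its class computed alike show a move between +1.0 kcal/mol and +1.6 kcal/mol, with a median of +1.3 kcal/mol: this step lies inside that span. The barrier at M06-2X/def2-TZVP with the class's median added came within 0.3 kcal/mol of the barrier at ωB97M-V/def2-TZVP in eight of ten or more of these steps: allow for as much on a next step of the class. For this step too the sum came within the allowance: 31.6 kcal/mol, 0.0 kcal/mol from its barrier at ωB97M-V/def2-TZVP; without the median added the miss is 1.3 kcal/mol; this step is one of the 123 steps counted.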